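Consider the reaction `[H]/[N:9]=[CH:1]/N=C.C[CH2:8][CH2:4][NH2:6]>>[NH:6]=[CH2:4].C=N[CH:1]([NH2:9])[CH2:8]C`, in which `CCCN` and `[H]/N=C/N=C` give `C=N` and `C=NC(N)CC`. How high is the barrier, and what are the lengths of the four forming and breaking bonds at the transition state? For the convention of the answer, the level is B3LYP-D3/TZVP in the gas phase and the energies are given in electronic energy, unless something else is named; a barrier is counted from the separate reactants, each as the data set optimised it on its own. The RGD1 data set reports no path followed from this saddle point at a DFT level; it assigned the saddle point to this reaction with a trained classifier; the energies, at B3LYP-D3/TZVP, are the set's own, and the bond orders and charges are ours, at B3LYP-D3(BJ)/def2-SVP on the set's geometries.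

The solution begins with the drawn structures. In the amine, N6 carries H6 and is bonded to C4, and C4 is bonded to C8, which carries a methyl group. In the other reactant, C1 is doubly bonded to N9 and singly bonded to a second nitrogen, which belongs to a methylene imine group. In the products C8 sits on C1 and the former H6 sits on N9, while C4 and N6 remain as a separate imine. Four single bonds change between the two sides. C8-C1 forms, H6-N9 forms, C4-C8 breaks and N6-H6 breaks. Between the same pictures C4-N6 rises to a double bond and C1-N9 drops to a single bond. The atoms N6, H6, N9, C1, C8 and C4 close a ring of six at the transition state.

The first question is what such a ring costs. The forecaster pictured an ene-type group transfer in which a carbon-carbon single bond would take the place usually filled by a bond from carbon to hydrogen. It reasoned that an alkyl carbon should be poorly suited to bridging two centres, since its new bond would have to form while the old one is partly kept. The forecaster thought that the exchange of like bonds for like bonds would give no strong release of energy to ease the climb. A high barrier was expected from these reasons. The calculation gives a barrier in electronic energy at B3LYP-D3/TZVP in the gas phase (above the separate reactants, each as the data set optimised it on its own) that comes to 75.0 kcal/mol. On the barrier: the blind forecast of 58.0 kcal/mol for the barrier in electronic energy at B3LYP-D3/TZVP in the gas phase (above the separate reactants, each as the data set optimised it on its own) was 17.0 kcal/mol too low. The energy balance of the two sides comes out as a reaction energy of 8.7 kcal/mol in electronic energy at B3LYP-D3/TZVP in the gas phase (between the molecules of the two sides, each as the data set optimised it on its own). For the back reaction the calculation gives a reverse barrier in electronic energy at B3LYP-D3/TZVP in the gas phase (above the separate products, each as the data set optimised it on its own) that comes to 66.3 kcal/mol.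

The second question is the geometry of the ring. The forecaster expected the breaking carbon-carbon bond to be stretched well past a normal single bond, and it expected the forming one to be somewhat longer again. The forecaster reasoned that an advanced hydrogen transfer would polarise both carbon termini. At the saddle point the calculation gives 2.64 Å for C8-C1 and 1.21 Å for H6-N9 and 2.45 Å for C4-C8 and 1.36 Å for N6-H6 at the transition state. On the forming carbon-carbon bond: the forecast of 2.25 Å for C8-C1 was 0.39 Å too short. On the breaking carbon-carbon bond: the forecast of 2.15 Å for C4-C8 was 0.30 Å too short.

The third question is how far each bond has changed at these distances. Here the bond orders are of Wiberg's kind, in the IAO basis and the charges are IAO charges, at B3LYP-D3(BJ)/def2-SVP on the data set's geometries. On the two bonds of C8: C8-C1 has made 23% of its change in bond order at the transition state, and C4-C8 has made 64% of its change in bond order. On the two bonds of H6: H6-N9 has made 56% of its change in bond order, and N6-H6 has made 59% of its change in bond order. On the two forming bonds: the bond order of H6-N9 at the transition state, 0.52, is larger than that of C8-C1, 0.22. On the two breaking bonds: the bond order of C4-C8 at the transition state, 0.36, and that of N6-H6, 0.38, are about the same. The two carbon-nitrogen bonds of the ring appear as C4-N6 with a bond order of 1.59 at the transition state and C1-N9 with a bond order of 1.51. The carbon held between its two partners carries a charge of -0.49 e on C8, and its target carries a charge of 0.16 e on C1. Over the whole ring, the four forming and breaking bonds have made 50% of their change in bond order on average, and the saddle point is central. The evenness of the changes is expressed by a synchronicity of 0.82 at the transition state.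

Answer: a barrier of 75.0 kcal/mol in electronic energy at B3LYP-D3/TZVP in the gas phase (above the separate reactants, each as the data set optimised it on its own); C8-C1 at 2.64 Å and H6-N9 at 1.21 Å and C4-C8 at 2.45 Å and N6-H6 at 1.36 Å at the transition state.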